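The forecaster pictured two molecules with no special activation on seeing this reaction: `N#CC[N:9]=[N+:2]=[N-:8].CC(C)(C)OC[C:4]#[CH:5]>>CC(C)(C)OC[c:4]1[n:8][n:2][n:9](CC#N)[cH:5]1`. The step drawn here, read from left to right, is a 1,3-dipolar cycloaddition of an azide to an alkyne. Partner A is `N#CC[N:9]=[N+:2]=[N-:8]`, which bears N2, N8 and N9, and partner B is `[CH:5]#[C:4]COC(C)(C)C`, which bears C4 and C5. In the drawing N9 carries the cyanomethyl group, C4 carries the tert-butoxymethyl group through its methylene, and C5 carries a hydrogen. N9-C5 forms and N8-C4 forms. The product holds a five-membered ring.

What height of barrier did the structures suggest? The forecaster reasoned that the cyano group on partner A should help slightly. It assumed that the tert-butoxymethyl group on partner B would be nearly neutral. It expected the barrier of an uncatalysed step with unactivated partners, counted from the complex of the two.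

And the forming bonds? The forecaster mistook N8 for the more nucleophilic end of the dipole, which in an azide is the substituted nitrogen, here N9. It expected N8-C4 to be the shorter forming bond at the saddle point, with N9-C5 the longer one. Both should stay long against the ring bonds of the product.

What look did the saddle point promise? The forecaster concluded that the transition state would be central. It reasoned that the height of the barrier and the strong pull toward the product would bring the saddle to a moderately developed geometry.

How long are the two forming bonds in the calculation? The optimised structure has N9-C5 at 2.21 Å at the transition state. The forecast of 2.32 Å for N9-C5 was 0.11 Å too long, which counts as a hit. The second forming bond appears with N8-C4 at 2.19 Å. The forecast of 2.20 Å for N8-C4 was 0.01 Å too long, which counts as a hit. The ring of the product has N9-C5 at 1.36 Å at the product end of the path and N8-C4 at 1.36 Å.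

How far have the bonds come at the saddle point? Charges are IAO charges and bond orders are Wiberg bond orders in the IAO basis, at B3LYP-D3(BJ)/def2-SVP. The computed structure has an N9-C5 bond order of 0.27 at the transition state and an N8-C4 bond order of 0.28. Within the two partners the computed values are an N2-N8 bond order of 2.15 and a C5-C4 bond order of 2.54. At the transition state, N9-C5 and N8-C4 are about equally far along. On average the two forming bonds stand at 21% of their change in bond order at the transition state. The blind forecast that the transition state would be central does not hold: this is an early transition state.

What motion carries the system across the saddle point? The calculation has a single imaginary frequency of 385i cm-1. Of the stretching of the two forming bonds in the imaginary mode, N9-C5 makes up 40%. Along the path the bonds change in one stage.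

Does charge pass between the two partners? In the calculation, partner A has taken up 0.04 e of charge at the transition state, and partner B has given up 0.04 e of charge at the transition state.

What does the climb cost, and what does the step return? The level is ωB97M-V/def2-TZVP//B3LYP-D3(BJ)/def2-SVP in the gas phase, the energies are given in free energy (harmonic, 1 M) and a barrier is counted from the complex of the two partners, unless something else is named. The price of deforming each molecule comes first: the electronic distortion energy of partner A at B3LYP-D3(BJ)/def2-SVP in the gas phase, 17.9 kcal/mol, is larger than that of partner B, 6.8 kcal/mol. Against it stands an electronic interaction energy of -12.9 kcal/mol between the two distorted partners at the transition state at B3LYP-D3(BJ)/def2-SVP in the gas phase. For the whole step the calculation has a reaction energy of -62.9 kcal/mol in free energy (harmonic, 1 M) between the minima at the two ends of the path at ωB97M-V/def2-TZVP//B3LYP-D3(BJ)/def2-SVP in the gas phase. A first figure for the climb is a barrier that comes to 11.7 kcal/mol in electronic energy above the separated molecules at B3LYP-D3(BJ)/def2-SVP in the gas phase. The figure to judge is a barrier that comes to 25.0 kcal/mol in free energy (harmonic, 1 M) above the complex of the two partners at ωB97M-V/def2-TZVP//B3LYP-D3(BJ)/def2-SVP in the gas phase. The blind forecast of 25.0 kcal/mol for the barrier in free energy (harmonic, 1 M) above the complex of the two partners at ωB97M-V/def2-TZVP//B3LYP-D3(BJ)/def2-SVP in the gas phase was exactly right, which counts as a hit.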